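In `N#C[C:4]1=[C:8](C(F)(F)F)[C@H:1]2O[C@@H:3]1[CH:7]=[CH:9]2>>N#C[C:4]#[C:8]C(F)(F)F.o1[cH:1][cH:9][cH:7][cH:3]1` the bonds that have to break are C1-C8 and C3-C4, and no new bond joins two atoms that stand unbonded in the reactant. As drawn, from left to right, this step is a retro-Diels-Alder loss of an alkyne from a 7-oxanorbornadiene to a furan. The reactant `N#C[C:4]1=[C:8](C(F)(F)F)[C@@H:1]2[CH:9]=[CH:7][C@H:3]1O2` is one molecule: a six-membered carbon ring spanned by a bridging oxygen atom. That oxygen joins C1 and C3, and each of these two carbons carries one hydrogen. C1 is also bonded to C8 and C9, and C3 to C4 and C7. C4 and C8 share a double bond; C4 carries the cyano group and C8 the trifluoromethyl group. C7 and C9 share the other double bond of the reactant, and each bears one hydrogen. The product side holds two molecules. One is the alkyne `N#C[C:4]#[C:8]C(F)(F)F`, in which C4-C8 rises to a triple bond. The other is furan `[cH:7]1[cH:9][cH:1]o[cH:3]1`, a five-membered ring of four carbons and one oxygen. Its ring atoms, in order, are the oxygen, C1, C9, C7 and C3. C1-C9 and C7-C3 each rise to a double bond, and C9-C7 drops to a single bond. Each reaction energy is taken between the separate, relaxed molecules of the two sides; the geometries come from B3LYP-D3(BJ)/def2-SVP and stay the same at both levels; electronic energies in the gas phase are used throughout. At B3LYP-D3(BJ)/def2-SVP this step's reaction energy is 20.2 kcal/mol; at B3LYP-D3(BJ)/def2-TZVP it is 16.2 kcal/mol, a shift of -4.0 kcal/mol. Within the class, over 242 counted steps, the shift has its median at -4.5 kcal/mol; -6.1 kcal/mol to -3.8 kcal/mol holds eight of ten; among those counted, this step lies inside that span. Given a further step of the class, the estimate of the reaction energy at B3LYP-D3(BJ)/def2-TZVP is the value at B3LYP-D3(BJ)/def2-SVP less 4.5 kcal/mol, give or take 1.6 kcal/mol (how far the span above reaches from its median); the margin is on the shift between the two levels alone, not on how accurate either level is. Applied to this step, the rule turns 20.2 kcal/mol into 15.7 kcal/mol (less 4.5 kcal/mol); the value computed at B3LYP-D3(BJ)/def2-TZVP is 16.2 kcal/mol; the difference, 0.5 kcal/mol, is inside the margin. This step's reaction energy is better taken from ωB97M-V/def2-TZVP, which on the same geometries gives +24.7 kcal/mol.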